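`CCC[C@H:2]1[CH2:8][C:1](=O)[O:5]1>>CCC[CH:2]=[O:5].O=[C:1]=[CH2:8]`

`O=[C:1]1[CH2:8][C@@H:2](C2CC2)[O:5]1>>O=[C:1]=[CH2:8].C1CC1[CH:2]=[O:5]`

As drawn, from left to right, either reaction is a [2+2] cycloreversion of a beta-lactone to a ketene and a carbonyl compound.

One group is changed between the two structures: the propyl member carries a propyl chain on C2, and the cyclopropyl member carries a cyclopropyl ring on that same carbon. Each starting molecule is a beta-lactone, a four-membered ring holding one oxygen and one carbonyl group. Going round the ring, C1 is the carbonyl carbon, C8 is a methylene, C2 bears the varied group and one hydrogen, and O5 is the ring oxygen, bonded back to C1. In both members the C8-C2 bond and the O5-C1 bond break. No new bond forms between atoms not already joined. C2-O5 rises to a double bond, and C8-C1 rises to a double bond. The varied group sits directly on C2, an atom that loses its bond to C8. The products are ketene, from C1 and C8, and an aldehyde that keeps the varied group on its carbonyl carbon, C2.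

Each structure is optimised at B3LYP-D3(BJ)/def2-SVP, and the harmonic frequencies are computed on it at the same level; which barrier is the lower is said only for gaps over 1.0 kcal/mol; every barrier below is computed at B3LYP-D3(BJ)/def2-SVP in the gas phase; the zero of both barriers is the reactant at its lowest located minimum; the free energies are for 298.15 K, each molecule taken as an ideal gas at 1 atm.

The propyl member's barrier stands at 54.1 kcal/mol and the cyclopropyl member's at 53.0 kcal/mol in electronic energy; the gap is 1.1 kcal/mol, and the lower barrier is the cyclopropyl member's.

For the propyl member the barrier in free energy is 50.4 kcal/mol, for the cyclopropyl member it is 49.3 kcal/mol; between the two lies a gap of 1.1 kcal/mol, the cyclopropyl member being the lower.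

From electronic energy to free energy the propyl member's barrier moves by -3.7 kcal/mol and the cyclopropyl member's by -3.7 kcal/mol: taken as the cyclopropyl member's barrier less the propyl member's, the gap is -1.1 kcal/mol before the change and after, no move to the tenth.

Over 170 counted pairs, made of 138 reactions of this class, the median size of a barrier's move is 3.4 kcal/mol, that of a gap's move 0.5 kcal/mol; 0.8 kcal/mol or less holds for eight of ten gaps; 129 of the pairs have a gap that is called in electronic energy: in free energy the order is kept in 115 of these, turned round in none and too close to call in 14; this pair is among those counted.

As for a further pair of this class, take the gap in electronic energy as the estimate of the gap in free energy, usually to within 0.8 kcal/mol; a single barrier is another matter: its median move, 3.4 kcal/mol, is at least twice the gap's, 0.5 kcal/mol; what is counted is how the change of the kind of energy carries through a pair, not the error of the harmonic treatment.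

The gap of this pair moves by 0.0 kcal/mol, which lies within the 0.8 kcal/mol of eight in ten; and the order stands: the lower barrier is the cyclopropyl member's in electronic energy and in free energy.

How often such an estimate holds was counted on some computed cases of the class; for further cases it may hold less often.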